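Notes to self on this step: `Clc1ccccc1[C:6]#[N+:9][S-:3].C[C:1]#[C:8]Br>>C[c:1]1[c:6](-c2ccccc2Cl)[n:9][s:3][c:8]1Br`.

The forecaster thought that a step in which no bond breaks should be strongly exothermic, and it concluded that the transition state should sit early. The step drawn here, read from left to right, is a 1,3-dipolar cycloaddition of a nitrile sulfide to an alkyne. Partner A is `[S-:3][N+:9]#[C:6]c1ccccc1Cl`, which bears S3, C6 and N9, and partner B is `C[C:1]#[C:8]Br`, which bears C1 and C8.

Reading the drawing comes next. In partner A the chain runs from C6 through N9 to S3, with a triple bond drawn between C6 and N9, a formal positive charge on N9 and a formal negative charge on S3. C6 also carries the chlorophenyl ring. In partner B a triple bond joins C1 and C8; C1 carries the methyl group and C8 the bromine. Nothing leaves: every atom of both partners reappears in the product. The drawn product has a five-membered ring. Two bonds form to make it, C6-C1 and S3-C8. The methyl group, the bromine and the chlorophenyl ring stay on the carbons that carried them.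

So how high is the climb, and how tight is the saddle point? The forecaster reasoned that the nitrile sulfide should be a reactive dipole with a small frontier gap. It judged the bromoalkyne to be a moderately activated partner, and it inferred its barrier from those two judgements. For the lengths, the forecaster reasoned that C6-C1 should become a short single bond in the product, so that contact should already be tight at the transition state. The forecaster expected S3-C8 to be the looser contact, since that bond should be longer in the product and sulfur should be softer and more distant. Both contacts should stand distant from their final values, and the forecaster pictured an early transition state.

Now the calculation. Barriers are counted from the separated molecules; unless something else is named they are given in electronic energy, in the gas phase, at B3LYP-D3(BJ)/def2-TZVP//B3LYP-D3(BJ)/def2-SVP. Taking the two ends of the step, the calculation gives a reaction energy in electronic energy between the separate, relaxed molecules of the two sides at B3LYP-D3(BJ)/def2-TZVP//B3LYP-D3(BJ)/def2-SVP in the gas phase that comes to -77.9 kcal/mol.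

The orbitals of the separate partners come next. Partner A has the HOMO of partner A at -5.8 eV at B3LYP-D3(BJ)/def2-SVP and the LUMO of partner A at -2.1 eV at B3LYP-D3(BJ)/def2-SVP. Partner B has the HOMO of partner B at -6.9 eV at B3LYP-D3(BJ)/def2-SVP and the LUMO of partner B at 0.3 eV at B3LYP-D3(BJ)/def2-SVP. Setting one against the other, the gap from the HOMO of partner B to the LUMO of partner A at B3LYP-D3(BJ)/def2-SVP, 4.8 eV, is smaller than the gap from the HOMO of partner A to the LUMO of partner B at B3LYP-D3(BJ)/def2-SVP, 6.1 eV.

Then the climb, split into what each partner pays to change shape and what the two gain from each other. The 12.6 kcal/mol of electronic energy to distort partner A, the 12.8 kcal/mol of electronic energy to distort partner B and the electronic interaction energy of -15.4 kcal/mol between them add up to the barrier of 10.0 kcal/mol in electronic energy above the separated molecules at B3LYP-D3(BJ)/def2-SVP in the gas phase. Comparing the two partners, the electronic distortion energy of partner A at B3LYP-D3(BJ)/def2-SVP in the gas phase, 12.6 kcal/mol, and that of partner B, 12.8 kcal/mol, are about the same. The height to carry away from this step is a barrier in electronic energy above the separated molecules at B3LYP-D3(BJ)/def2-TZVP//B3LYP-D3(BJ)/def2-SVP in the gas phase that comes to 12.3 kcal/mol. The blind forecast of 9.5 kcal/mol for the barrier in electronic energy above the separated molecules at B3LYP-D3(BJ)/def2-TZVP//B3LYP-D3(BJ)/def2-SVP in the gas phase was 2.8 kcal/mol too low.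

Now the contacts themselves. The optimised structure has C6-C1 measuring 2.42 Å at the transition state. The forecast of 2.25 Å for C6-C1 was 0.17 Å too short. On the sulfur side it has S3-C8 measuring 2.64 Å. The forecast of 2.55 Å for S3-C8 was 0.09 Å too short, which counts as a hit. For scale, the path ends with C6-C1 measuring 1.44 Å at the product end of the path and S3-C8 measuring 1.73 Å.

How far have the bonds come in electronic terms? The charges are IAO charges and the bond orders are of Wiberg's kind, in the IAO basis, at B3LYP-D3(BJ)/def2-SVP. For the two new bonds, the bond order of C6-C1 at the transition state, 0.19, and that of S3-C8, 0.24, are about the same. The bonds inherited from the partners stand at a bond order of 2.18 for C6-N9 at the transition state and a bond order of 2.53 for C1-C8.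

Charges next, each atom taken from the reactant end to the saddle point. For sulfur the calculation has -0.07 e on S3 at the reactant end of the path and 0.08 e on S3 at the transition state. The carbon of the dipole has 0.11 e on C6 at the reactant end of the path and 0.11 e on C6 at the transition state. The methyl-bearing carbon has -0.04 e on C1 at the reactant end of the path and -0.08 e on C1 at the transition state. The bromine-bearing carbon has -0.22 e on C8 at the reactant end of the path and -0.20 e on C8 at the transition state. Counted over whole molecules, partner A has given up 0.09 e of charge at the transition state, and partner B has taken up 0.09 e of charge at the transition state.

For the balance between the two new bonds, the calculation reports a synchronicity of 0.88 at the transition state. The path has a single stage, and S3-C8 and C6-C1 are about equally far along at the transition state. C6-C1 has covered 16% of the way to its product bond order at the transition state, and S3-C8 has covered 20% of the way to its product bond order. On average the two forming bonds stand at 18% of their change in bond order. The blind forecast that the transition state would be early holds: the transition state is early. This step's reaction energy is better taken from ωB97M-V/def2-TZVP, which on the same geometries gives -88.0 kcal/mol.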